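Which bonds have to be made and broken in `COC(=O)O[C:9]1=[CH:5][C@H:1](c2ccccc2)[O:2][C:3](=O)[CH2:7]1>>COC(=O)O[C:9](/[CH:5]=[CH:1]/c1ccccc1)=[CH2:7].O=[C:3]=[O:2]`, and what does each labelled atom bear on either side of the arrow?

The step drawn here, read from left to right, is a retro-hetero-Diels-Alder loss of carbon dioxide from a 3,6-dihydro-2-pyranone to a diene.

The two bonds that break are C7-C3 and C1-O2. No bond forms between atoms that are unbonded in the reactant; what is made are double bonds out of single ones. C7-C9 rises to a double bond, C5-C1 rises to a double bond and O2-C3 rises to a double bond, while C9-C5 drops to a single bond.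

The reactant `COC(=O)O[C:9]1=[CH:5][C@H:1](c2ccccc2)[O:2][C:3](=O)[CH2:7]1` is a six-membered ring of five carbons and one oxygen, read round as C9, C5, C1, O2, C3, C7. C9 and C5 share the one carbon-carbon double bond of the ring. C9 bears a methyl carbonate group through its oxygen, and C5 bears one hydrogen. C1 is the stereocentre: it bears the phenyl group and one hydrogen and is bonded to the ring oxygen O2. O2 links C1 to C3, and C3 is the carbonyl carbon of a cyclic ester. C7 is a methylene group between C3 and C9.

Two molecules stand on the right. In `O=[C:3]=[O:2]`, carbon dioxide, C3 bears two double bonds to oxygen, one of them to O2. The other product, `[CH2:7]=[C:9](/[CH:5]=[CH:1]/c1ccccc1)OC(=O)OC`, is an open-chain diene with a methylene end at C7 and the methyl carbonate group on C9. Its C5-C1 double bond is trans, with the phenyl group on C1, and it has no stereocentre.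

Counted from the reactant at its lowest located minimum; in this class one molecule passes through the saddle point; all at B3LYP-D3(BJ)/def2-SVP in the gas phase, the geometries and harmonic frequencies too. The energy that vibrations keep at absolute zero, the zero-point energy, differs between starting point and saddle point: that difference is added. The barrier goes from 30.3 kcal/mol in electronic energy to 28.0 kcal/mol with zero-point energy: by -2.3 kcal/mol. Four in five of 491 counted reactions of the class show a correction from -2.8 kcal/mol to -2.1 kcal/mol, median -2.5 kcal/mol. A margin of 0.4 kcal/mol around the electronic barrier less 2.5 kcal/mol took in at least four in five of these reactions: keep it for a further reaction. Here: 30.3 kcal/mol less 2.5 kcal/mol leaves 27.8 kcal/mol, against 28.0 kcal/mol computed: 0.2 kcal/mol apart, inside the margin.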